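In `C/[N:6]=[CH:1]/[CH:4]=[CH:8]\[O:9][C:7](=O)c1cccnc1>>C[N:6](/[CH:1]=[CH:4]\[CH:8]=[O:9])[C:7](=O)c1cccnc1`, N6-C7 forms and O9-C7 breaks. As drawn, from left to right, this step is a 1,5-shift of an acyl group from oxygen to nitrogen. The reactant `C/[N:6]=[CH:1]/[CH:4]=[CH:8]\[O:9][C:7](=O)c1cccnc1` is an open chain of five atoms, N6, C1, C4, C8 and O9, with an acyl group on its oxygen end. N6 is an imine nitrogen: it carries a methyl group and is double-bonded to C1. C1 bears one hydrogen and is joined by a single bond to C4. C4 bears one hydrogen and is double-bonded to C8, which bears one hydrogen and O9. As drawn, C1 and O9 stand cis across the C4-C8 double bond, and the methyl group and C4 stand trans across the N6-C1 double bond. O9 is the alkoxy-side oxygen of an enol ester, and its second bond goes to the carbonyl carbon C7. C7 also carries its own carbonyl oxygen and a pyridine ring, attached through the ring carbon one atom removed from the ring nitrogen. Both structures are neutral and hold the same atoms, which makes the step an isomerisation. Along the chain, C1-C4 rises to a double bond, C8-O9 rises to a double bond, N6-C1 drops to a single bond and C4-C8 drops to a single bond. The product `C[N:6](/[CH:1]=[CH:4]\[CH:8]=[O:9])[C:7](=O)c1cccnc1` has a new amide at N6, which now bears the acyl group beside its methyl group and C1, and a new aldehyde at C8, with N6 and C8 cis across the C1-C4 double bond. Geometries from B3LYP-D3(BJ)/def2-SVP; on them electronic energies in the gas phase, barriers from the reactant at its lowest located minimum. 15.7 kcal/mol at M06-2X/def2-TZVP, 14.4 kcal/mol at ωB97M-V/def2-TZVP: this step's barrier moves by -1.3 kcal/mol between the two. That move has a median of -0.8 kcal/mol in its class (106 steps computed alike) and runs from -1.8 kcal/mol to -0.5 kcal/mol in eight of ten: this step lies inside that span. What to allow for on a next step of this class computed alike: 1.0 kcal/mol around the barrier at M06-2X/def2-TZVP with the class's median added, as in eight of ten or more of these steps. For this step too the sum came within the allowance: 14.9 kcal/mol, 0.5 kcal/mol from its barrier at ωB97M-V/def2-TZVP; without the median added the miss is 1.3 kcal/mol; this step is one of the 106 steps counted.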